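`C=CC[N+:2](=[CH2:9])[O-:3].COB(OC)[C:6]#[CH:7]`

Both reactions start from one and the same molecule, `C=CC[N+:2](=[CH2:9])[O-:3]`, with a formal positive charge on N2, a formal negative charge on O3 and the methylene end C9 doubly bonded to N2. Both also bring in a terminal alkyne, and in both the new bonds run the same way: C9 joins the carbon that carries hydrogen, C7, and O3 joins the substituted carbon, C6. The reaction of the dimethoxyboryl member, as drawn, is `C=CC[N+:2](=[CH2:9])[O-:3].COB(OC)[C:6]#[CH:7]>>C=CC[N:2]1[CH2:9][CH:7]=[C:6](B(OC)OC)[O:3]1`. C9-C7 and O3-C6 form, a ring of five atoms closes, and C9-N2 drops to a single bond. C7-C6 is drawn triple in the alkyne and double in the ring.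

The one change is the group on C6: the dimethoxyboryl group in `COB(OC)[C:6]#[CH:7]`, the tert-butyl group in `CC(C)(C)[C:6]#[CH:7]`. It sits directly on an atom that takes up a new bond, and next to C7, the carbon of the other new bond. Two questions are open. What does the exchange do to the barrier? And what does it do to each of the new bonds at the transition state?

For the energies, unless something else is named, barriers are counted from the separated molecules and given in electronic energy, in the gas phase, at ωB97M-V/def2-TZVP//B3LYP-D3(BJ)/def2-SVP. Between the two members, going from the dimethoxyboryl member to the tert-butyl member raises the barrier in electronic energy above the separated molecules at ωB97M-V/def2-TZVP//B3LYP-D3(BJ)/def2-SVP in the gas phase by 3.0 kcal/mol, from 8.1 kcal/mol to 11.1 kcal/mol.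

The group stands on C6. How long is O3-C6 at each transition state? O3-C6 at the transition state of the dimethoxyboryl member, 2.40 Å, is longer than that bond at the transition state of the tert-butyl member, 2.25 Å. Bond orders are Wiberg bond orders in the IAO basis, at B3LYP-D3(BJ)/def2-SVP. As for its progress in bond order, the share of its change in bond order that O3-C6 has made at the transition state of the dimethoxyboryl member, 20%, and that at the transition state of the tert-butyl member, 25%, are about the same.

Now C7, the atom beside the group, and its new bond. C9-C7 at the transition state of the tert-butyl member, 2.17 Å, is longer than that bond at the transition state of the dimethoxyboryl member, 2.00 Å. In bond order, the share of its change in bond order that C9-C7 has made at the transition state of the dimethoxyboryl member, 44%, is larger than that at the transition state of the tert-butyl member, 35%. Within the dimethoxyboryl member, the two new bonds can be set against each other: at the transition state of the dimethoxyboryl member, C9-C7 is further along than O3-C6. Along the path as a whole, the transition state is early in both members.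

Where does the step end? The reaction energy in electronic energy between the separate, relaxed molecules of the two sides at ωB97M-V/def2-TZVP//B3LYP-D3(BJ)/def2-SVP in the gas phase for the dimethoxyboryl member, -46.2 kcal/mol, is higher than that for the tert-butyl member, -53.1 kcal/mol. For the energies of the optimised structures themselves, the barrier in electronic energy above the separated molecules at B3LYP-D3(BJ)/def2-SVP in the gas phase for the tert-butyl member, 5.8 kcal/mol, is higher than that for the dimethoxyboryl member, 0.7 kcal/mol.

Does the barrier go along with the O3-C6 distance at the transition state?

In this pair the lower barrier in electronic energy above the separated molecules at ωB97M-V/def2-TZVP//B3LYP-D3(BJ)/def2-SVP in the gas phase goes with the longer O3-C6 distance at the transition state.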